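The reaction as drawn is `c1ccc([C:2]([CH:3]=[C:10]=[O:1])=[O:4])cc1.CS[C:7]#[CH:9]>>CS[c:7]1[o:4][c:2](-c2ccccc2)[cH:3][c:10](=[O:1])[cH:9]1`, and its reacting atoms carry their groups in plain view: a phenyl group stands on C2, the carbon that bears the ketone oxygen O4, and a methylthio group stands on C7, one end of the alkyne. As drawn, from left to right, this step is a [4+2] cycloaddition of an alpha-oxoketene with an alkyne to a 4H-pyran-4-one.

On the left side stand two molecules. In `[O:1]=[C:10]=[CH:3][C:2](=[O:4])c1ccccc1`, the ketone carbon C2 is bonded to the phenyl group, to O4 and to C3; C3 carries one hydrogen and is doubly bonded to C10, and C10 is doubly bonded to O1, which completes the ketene unit. In `[CH:9]#[C:7]SC`, a triple bond joins C7 and C9; C7 bears the sulfur of the methylthio group, and C9, the terminal carbon of the alkyne, carries one hydrogen. The right side holds one molecule, `CS[c:7]1[cH:9][c:10](=[O:1])[cH:3][c:2](-c2ccccc2)[o:4]1`, with a six-membered ring made up of O4, C2, C3, C10, C9 and C7. Two bonds are new on this side: O4-C7 joins the ketone oxygen to the sulfur-bearing alkyne carbon, and C10-C9 joins the central ketene carbon to the alkyne carbon that carries hydrogen. No bond between two atoms is gone on the product side. Within the ring as drawn, O4-C2 drops to a single bond, C2-C3 rises to a double bond and C3-C10 drops to a single bond, while C7-C9, a triple bond on the left, is a double bond on the right. The methylthio group on C7 and the phenyl group on C2 flank the ring oxygen O4.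

The energies are electronic, in the gas phase; the two levels differ in how the energy is computed, not in the structures: the geometries are those of B3LYP-D3(BJ)/def2-SVP; a reaction energy is the difference between the separate, relaxed molecules of the two sides. The reaction energy of this step is -63.2 kcal/mol at B3LYP-D3(BJ)/def2-SVP, -56.2 kcal/mol at ωB97M-V/def2-TZVP; the shift is +7.0 kcal/mol. In this class, with 277 steps counted, the median shift is +6.0 kcal/mol and eight of ten fall between +4.5 kcal/mol and +7.2 kcal/mol; this step is among those counted and lies inside that span. With a further step of this class in hand, the class's rule gives that step's reaction energy at ωB97M-V/def2-TZVP as the one at B3LYP-D3(BJ)/def2-SVP plus 6.0 kcal/mol, usually to within 1.5 kcal/mol (how far that span reaches from its median); that margin is on the change of level alone. Applied to this step, the rule turns -63.2 kcal/mol into -57.2 kcal/mol (plus 6.0 kcal/mol), where ωB97M-V/def2-TZVP gives -56.2 kcal/mol; the two values lie 1.0 kcal/mol apart, inside the margin.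

How often such an estimate holds was counted on some computed cases of the class; for further cases it may hold less often.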